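The molecule `C[C@H]1[CH2:2][N:1]1C` is a three-membered ring made of one nitrogen and two carbons. N1 carries a methyl group. One ring carbon carries a methyl group as well and is a stereocentre. The other ring carbon is C2, a methylene position, and H2 is one of its hydrogens. C2 and N1 are direct neighbours in the ring.

What has to happen is written in `C[C@@H]1[N:1](C)[CH2:2]1>>C[C@@H]1[NH+:1](C)[CH-:2]1`. The C2-H2 bond breaks and the N1-H2 bond forms. The ring stays closed and the stereocentre is left alone. In the product `C[C@H]1[CH-:2][NH+:1]1C` the nitrogen bears a formal positive charge and C2 bears a formal negative charge.

What would one expect from these drawings alone? The forecaster reasoned that the hydrogen would have to cross between two directly bonded atoms through a tight three-centre arrangement. It reasoned that the lone pair on nitrogen would not be turned toward the hydrogen at the outset. The product was thought to be an energy-rich charge-separated species, so the barrier was expected to be very large. The forecaster argued that a strongly uphill step should have a late, product-like transition state. It reasoned that the lone pair would need to rotate toward the hydrogen, so the breaking bond should lead the forming one. The forecaster pictured the transfer as a single motion, so it expected one stage through one transition state.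

Two conventions come before the numbers. For the energies, energies are given in electronic energy at B3LYP-D3(BJ)/def2-SVP in the gas phase, unless something else is named, and a barrier is counted from the minimum at the reactant end of the path. For the bonds, the charges are IAO charges and the bond orders are of Wiberg's kind, in the IAO basis.

Where does H2 stand between its two partners on the reactant side of the path? In the calculation, at 24% of the stretch of the path in which the bonds change the electronic energy at B3LYP-D3(BJ)/def2-SVP in the gas phase is 57.2 kcal/mol above the minimum at the reactant end of the path, with N1-H2 at 1.42 Å (bond order 0.18), C2-H2 at 1.18 Å (0.74).

How high is the top of the path? The computed profile shows a barrier in electronic energy above the minimum at the reactant end of the path at B3LYP-D3(BJ)/def2-SVP in the gas phase that comes to 67.5 kcal/mol. Single-point energies on the same geometries yield a barrier in electronic energy above the minimum at the reactant end of the path at ωB97M-V/def2-TZVP//B3LYP-D3(BJ)/def2-SVP in the gas phase that comes to 66.3 kcal/mol. Set against this height, the blind forecast of 72.0 kcal/mol for the barrier in electronic energy above the minimum at the reactant end of the path at B3LYP-D3(BJ)/def2-SVP in the gas phase was 4.5 kcal/mol too high.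

Where along the bond changes does that top lie? According to the calculation, the transition state lies at 54% of the stretch of the path in which the bonds change. The blind forecast that the transition state would be late holds: judged by how far the bond changes have come, the transition state is late.

Do the two bonds to H2 change one after the other? For the forming bond, N1-H2 is half changed at 47% of the stretch of the path in which the bonds change. For the breaking bond, C2-H2 is half changed at 45% of that stretch. Turning to the sequence: the blind forecast that C2-H2 would change before N1-H2 along the path stays open: the calculation does not settle it.

Is there any pause in the transfer? The forecast that the path would run in one stage holds: along the path the bonds change in one stage.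

What remains to look at is the product end, where H2 sits on nitrogen and C2 is left with its lone pair: at 97% of the stretch of the path in which the bonds change the electronic energy at B3LYP-D3(BJ)/def2-SVP in the gas phase is 62.3 kcal/mol above the minimum at the reactant end of the path, with N1-H2 at 1.03 Å (bond order 0.83), C2-H2 at 1.87 Å (0.05).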